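The forecaster could see the structures, the bonds that change, the level and the medium, and it could see no number of the calculation. The step before it was this: `Fc1cc(F)cc(-c2ccccc2[C:7]2=[CH:3][C:1](=[O:2])[C:8](=[O:4])[O:5]2)c1>>Fc1cc(F)cc(-c2ccccc2[C:7]([CH:3]=[C:1]=[O:2])=[O:5])c1.[C-:8]#[O+:4]`.

As drawn, from left to right, this step is a loss of carbon monoxide from a furan-2,3-dione to an alpha-oxoketene.

What do the structures show? The ring has five atoms: O5, C7, C3, C1 and C8. C8 carries O4 and sits between O5 and C1, while C1 carries O2. C7 carries a benzene ring, and the neighbouring position of that ring bears the difluorophenyl group. Two bonds break, O5-C8 and C8-C1, and C8 leaves with O4 as carbon monoxide. As drawn, O5-C7 rises to a double bond, C3-C7 drops to a single bond, C1-C3 rises to a double bond, and C8-O4 rises to a triple bond.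

What would the forecaster make of this? It reasoned that the lone pairs on O5 would push toward C7 and help O5-C8 to break. It thought the aryl group on C7 would support the developing carbonyl. It argued that a carbon-carbon bond would cost more to break, and that C8-C1 would stay stretched yet substantially intact. It expected C8-C1 to be somewhat longer than O5-C8 at the transition state.

The forecaster expected the loss of two sigma bonds to make the climb costly. It thought the conjugated product and the release of a small molecule would pay part of that back. The forecaster judged the barrier from that balance.

The forecaster pictured both bonds as partly broken at the transition state. It expected the product carbonyl and the ketene to be only partly formed there. A central transition state should come of that.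

How far does the carbon-oxygen bond stretch? The calculation starts from O5-C8 measuring 1.39 Å at the reactant end of the path and arrives at O5-C8 measuring 2.07 Å at the transition state. The forecast of 1.88 Å for O5-C8 was 0.19 Å too short.

The carbon-carbon bond comes next. The optimised structures have C8-C1 measuring 1.56 Å at the reactant end of the path and C8-C1 measuring 2.07 Å at the transition state. For this distance, the forecast of 2.00 Å for C8-C1 was 0.07 Å too short, which counts as a hit.

What moves at the saddle point? It has a single imaginary frequency of 271i cm-1. O5-C8 makes up 36% of the stretching of the two breaking bonds in the imaginary mode, and C8-C1 makes up 64% of the stretching of the two breaking bonds in the imaginary mode. The path runs in one stage.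

How high is the climb? What follows is free energy (low modes after Grimme, 1 atm) at ωB97M-V/def2-TZVP on geometries from B3LYP-D3(BJ)/def2-SVP in the gas phase wherever nothing else is named, with each barrier counted from the minimum at the reactant end of the path. The computed path has a barrier in free energy (low modes after Grimme, 1 atm) above the minimum at the reactant end of the path at ωB97M-V/def2-TZVP//B3LYP-D3(BJ)/def2-SVP in the gas phase that comes to 23.8 kcal/mol. The blind forecast of 31.0 kcal/mol for the barrier in free energy (low modes after Grimme, 1 atm) above the minimum at the reactant end of the path at ωB97M-V/def2-TZVP//B3LYP-D3(BJ)/def2-SVP in the gas phase was 7.2 kcal/mol too high.

And the step as a whole? It comes with a reaction energy of 4.8 kcal/mol in free energy (low modes after Grimme, 1 atm) between the minima at the two ends of the path at ωB97M-V/def2-TZVP//B3LYP-D3(BJ)/def2-SVP in the gas phase.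

How far have the bonds come at the saddle point? Charges are IAO charges and bond orders are Wiberg bond orders in the IAO basis, at B3LYP-D3(BJ)/def2-SVP. The two breaking bonds stand at O5-C8 with a bond order of 0.25 at the transition state and C8-C1 with a bond order of 0.37. The same structure has O5-C7 with a bond order of 1.57, C8-O4 with a bond order of 2.39 and C1-C3 with a bond order of 1.44. O5-C8 has made 75% of its change in bond order, and C8-C1 has made 58% of its change in bond order. At the transition state, O5-C8 is further along than C8-C1, with a synchronicity of 0.87 at the transition state. The two breaking bonds have made 67% of their change in bond order on average at the transition state. The blind forecast that the transition state would be central does not hold: the transition state is late.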